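In `[O:7]=[CH:5][CH2:3][SiH3:2]>>[O:7]([CH:5]=[CH2:3])[SiH3:2]`, the bond to be made is Si2-O7 and the bond to be broken is Si2-C3. As drawn, from left to right, this step is a 1,3-shift of a silyl group from carbon to oxygen. The reactant, `[O:7]=[CH:5][CH2:3][SiH3:2]`, is an aldehyde with a silyl group on the carbon next to the carbonyl carbon. Its four heavy atoms form an unbranched chain: O7, C5, C3, Si2. O7 is a terminal carbonyl oxygen, double-bonded to C5 and bearing nothing else. C5 carries one hydrogen and is single-bonded to C3. C3 is a methylene carbon with two hydrogens, linked to C5 on one side and to Si2 on the other. Si2 bears three hydrogens and has C3 as its sole neighbour among the heavy atoms. Every atom is formally neutral. Two atoms of the chain, C3 and C5, stand between Si2 and O7, and the three atoms C3, C5 and O7 form the frame across which the silyl group passes. Two bonds of that frame change their order. C3-C5 rises to a double bond, and C5-O7 drops to a single bond. Each hydrogen stays on the atom that bears it in the reactant. The product, `[CH2:3]=[CH:5][O:7][SiH3:2]`, is a silyl enol ether: O7 now bears single bonds to C5 and Si2, C3 has become the methylene end of a new carbon-carbon double bond, and Si2 has O7 as its neighbour in place of C3. Both species are open chains of the same four heavy atoms, and the two are isomers. Geometries from B3LYP-D3(BJ)/def2-SVP; on them electronic energies in the gas phase, barriers from the reactant at its lowest located minimum. At B3LYP-D3(BJ)/def2-SVP this step's barrier is 33.2 kcal/mol, at ωB97M-V/def2-TZVP 29.6 kcal/mol: a move by -3.6 kcal/mol. That move has a median of -3.5 kcal/mol in its class (83 steps computed alike) and runs from -4.1 kcal/mol to -2.8 kcal/mol in eight of ten: this step lies inside that span. A next step of this class computed alike: its barrier at B3LYP-D3(BJ)/def2-SVP plus the class's median, give or take 0.7 kcal/mol, is what to expect at ωB97M-V/def2-TZVP: it held in eight of ten or more of these steps. On this step itself 33.2 kcal/mol with the median added gives 29.7 kcal/mol, 0.1 kcal/mol from the 29.6 kcal/mol at ωB97M-V/def2-TZVP: within that allowance; taken as it is, the barrier at B3LYP-D3(BJ)/def2-SVP misses that at ωB97M-V/def2-TZVP by 3.6 kcal/mol; this step is itself among the 83 steps counted.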